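The methoxymethyl member: `C[Si](C)(C)[N:7]=[N+:6]=[N-:4].COC[CH:9]=[CH2:8]>>COC[C@H:9]1[N:4]=[N:6][N:7]([Si](C)(C)C)[CH2:8]1`. The methyl member: `C[Si](C)(C)[N:7]=[N+:6]=[N-:4].C[CH:9]=[CH2:8]>>C[Si](C)(C)[N:7]1[N:6]=[N:4][C@@H:9](C)[CH2:8]1`. The pair shown is made of two reactions of a single class: each time, from left to right as drawn, a 1,3-dipolar cycloaddition of an azide to an alkene.

Common to both members: the left-hand side holds trimethylsilyl azide, with silicon on N7 and the nitrogen chain running N7, N6, N4, plus an alkene whose double bond joins C8, a methylene end, to C9. The right-hand side is a single molecule each time, with a five-membered ring made of N4, N6, N7, C8 and C9. N7-C8 forms, N4-C9 forms: two new bonds that the left-hand side lacks. No connection between two atoms is lost outright, as drawn. N7-N6 drops to a single bond, C8-C9 drops to a single bond, and the formal charges on N6 and N4 are gone.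

One group differs. C9 carries a methoxymethyl group in the methoxymethyl member and a methyl group in the methyl member. On the left-hand side this group is on C9 as an alkene carbon. On the right-hand side it is on C9 as a ring carbon bonded to N4 and C8. Each time, then, it stands directly on an atom whose bonds change. The oxygen of the methoxymethyl group is one carbon removed from C9.

In the solvent model no structure is relaxed again: reactants and products stand as optimised in the gas phase; either member's reaction energy is a difference between the separate, relaxed molecules of the two sides: right-hand side less left-hand side; only the medium changes; the reaction energies stay electronic and at B3LYP-D3(BJ)/def2-SVP; a difference of 1.0 kcal/mol or less is too close to call; above that, the lower reaction energy is the more negative or less positive one. The methoxymethyl member's reaction energy in the gas phase amounts to -23.6 kcal/mol, the methyl member's to -21.2 kcal/mol; the difference comes to 2.4 kcal/mol, and the lower value belongs to the methoxymethyl member. For the reaction energy in a conductor-like polarizable continuum model of toluene the calculation returns -23.8 kcal/mol for the methoxymethyl member and -21.9 kcal/mol for the methyl member: a difference of 1.9 kcal/mol, and the methoxymethyl member lies lower. On paper, the methyl member's reaction forwards and the methoxymethyl member's backwards add up to an exchange, whose energy is the methyl member's reaction energy less the methoxymethyl member's. Putting the conductor-like model of toluene in place of the gas phase shifts the methoxymethyl member's reaction energy by -0.2 kcal/mol and the methyl member's by -0.7 kcal/mol; with its sign, the difference is +2.4 kcal/mol before and +1.9 kcal/mol after the change, 0.5 kcal/mol apart. Within the class (837 counted pairs from 758 reactions), the median sizes are 0.5 kcal/mol for the shift of a reaction energy and 0.3 kcal/mol for the change of a difference; in eight pairs out of ten the change stays at 0.7 kcal/mol or less; 574 pairs can be ranked in the gas phase, and in the conductor-like model of toluene the ranking is unchanged in 541, reversed in none and lost, as too close, in 33; this pair was itself counted for the class. On a further pair from this class, carry the difference in the gas phase over unchanged; eight times out of ten the difference in the conductor-like model of toluene lies within 0.7 kcal/mol of that; the ranking is kept in 541 of 574 ranked pairs; one reaction energy alone shifts by 0.5 kcal/mol in the median, more than the 0.3 kcal/mol of a difference but short of double; the 0.7 kcal/mol reflects how the differences scatter, not how accurate the continuum model is. This pair's own difference changes by 0.5 kcal/mol between the two settings, within the rule's 0.7 kcal/mol; in the gas phase as in the conductor-like model of toluene, the lower reaction energy belongs to the methoxymethyl member.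

How often such an estimate holds was counted on some computed cases of the class; for further cases it may hold less often.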